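In `C[Si:8](C)(C)[CH2:1][C:2](C=O)=[O:3]>>C[Si:8](C)(C)[O:3][C:2](C=O)=[CH2:1]`, Si8-O3 has to be made and Si8-C1 has to be broken. As drawn, from left to right, this step is a 1,3-shift of a silyl group from carbon to oxygen. The reactant is a keto aldehyde: a chain of three carbons with an aldehyde group at one end, the ketone carbon C2 in the middle, and the methylene carbon C1 at the other end. O3 is the ketone oxygen, doubly bonded to C2. C1 is singly bonded to C2 and carries two hydrogens and the silicon Si8. Si8 bears three methyl groups, with C1 as its fourth partner. The product is a silyl enol ether with the aldehyde group on C2. There Si8 has O3 as its fourth partner, O3 bridges Si8 and C2, and C1 is a terminal methylene end. C1-C2 rises to a double bond, and C2-O3 drops to a single bond. Electronic energies in the gas phase are used throughout; by reaction energy is meant the difference between the reactant and the product, each at its lowest located minimum; the geometries come from B3LYP-D3(BJ)/def2-SVP and stay the same at both levels. This step's reaction energy is -17.7 kcal/mol at M06-2X/def2-TZVP and -15.0 kcal/mol at ωB97M-V/def2-TZVP; the shift is +2.7 kcal/mol. For this class (203 counted steps), the median shift is +2.9 kcal/mol, with eight of ten between +2.5 kcal/mol and +3.4 kcal/mol; this step, one of those counted, lies inside that span. Given a further step of the class, add 2.9 kcal/mol to its reaction energy at M06-2X/def2-TZVP to estimate the one at ωB97M-V/def2-TZVP, usually to within 0.5 kcal/mol, as far as that span reaches from the median; what the margin covers is the shift's spread among the counted steps, not the error of either level. Applied to this step, the rule turns -17.7 kcal/mol into -14.8 kcal/mol (plus 2.9 kcal/mol); at ωB97M-V/def2-TZVP the calculation gives -15.0 kcal/mol, a gap of 0.2 kcal/mol, inside the margin.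

How often such an estimate holds was counted on some computed cases of the class; for further cases it may hold less often.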